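`O=[C:8]=[CH2:2].CC(Cl)=[C:6]=[O:7]`

Two bonds have to be made here and two double bonds have to give way. C2-C6 forms, joining the methylene end of the unsubstituted ketene to the central carbon of the substituted one. C8-O7 forms between the central carbon of the unsubstituted ketene and the oxygen of the substituted one. C2-C8 drops to a single bond, and C6-O7 drops to a single bond.

Now the two molecules in the flask drawing. One is ketene itself, `O=[C:8]=[CH2:2]`. Its end carbon, C2, carries two hydrogens and nothing else, and its central carbon, C8, carries an oxygen that has no label on the drawing. The other is `CC(Cl)=[C:6]=[O:7]`, also a ketene. Its central carbon is C6 and the oxygen on that carbon is O7. Its end carbon has no label; it carries a methyl group and a chlorine atom. These two groups stand next to C6, one bond out from it.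

The product is `C/C(Cl)=[C:6]1\[CH2:2][C:8](=O)[O:7]1`. It holds a ring of four atoms. Going round that ring gives O7, C6, C2, C8 and back to O7. Read as a synthetic chemist reads it, the ring is a cyclic ester: C8 is the carbonyl carbon, with its unlabelled oxygen now the carbonyl oxygen, and O7 is the ring oxygen of the ester. C2 stands between C6 and C8 as a ring methylene, with both of its hydrogens. C6 stays double-bonded to the carbon with the methyl group and the chlorine atom, and that double bond now stands outside the ring. The methyl group and the chlorine atom therefore end up on the outer carbon of this double bond, attached to no ring atom. All the atoms of the two ketenes are found in the product.

This reaction's class has a card, which rests on 44 reactions of our own computing; each is, as drawn, a [2+2] cycloaddition of two ketenes to a 4-alkylidene beta-lactone (the diketene type), and has a path that joins its two ends; all of them pair ketene or a monosubstituted ketene with a disubstituted ketene, come from parent structures in which the group on the end carbon of one ketene and the second group, beside methyl, on the end carbon of the other are varied, and have 8 to 10 non-hydrogen atoms in all. Energies are electronic energies at ωB97M-V/def2-TZVP//B3LYP-D3(BJ)/def2-SVP in the gas phase; a barrier counts from the separated molecules. The card's median barrier is 15.7 kcal/mol, and eight of ten of its barriers lie between 9.5 kcal/mol and 20.2 kcal/mol. The card's test on itself: each member is left out in turn and given the median of the others; the mean absolute error is 3.5 kcal/mol, and 43% of the estimates lie within two kcal/mol. This reaction's own estimate, made without it, is 15.5 kcal/mol. The barrier from the calculation itself is 17.8 kcal/mol. Among the card's barriers this one lies inside the span that holds eight of ten. The estimate came out 2.3 kcal/mol too low, a miss smaller than the card's mean error of 3.5 kcal/mol. At the saddle point, C2-C6 measures 1.63 Å to 2.05 Å in eight of ten of the card's reactions, 1.92 Å by the card's estimate and 1.62 Å in the calculation; C8-O7 measures 2.18 Å to 2.51 Å in eight of ten of the card's reactions, 2.42 Å by the card's estimate and 2.46 Å in the calculation. Judged by how far the bond changes have come, the transition state is central.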